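How high is the barrier of the step below at three levels of theory, and what does each change of level do to that barrier?

The step is `FC(F)(F)c1ccc([C:7](=[CH:6]/[CH:1]=[CH2:11])/[CH:8]=[CH:4]\[CH3:3])cc1>>FC(F)(F)c1ccc([C:7](/[CH:6]=[CH:1]\[CH3:11])=[CH:8]/[CH:4]=[CH2:3])cc1`. The reacting atoms sit at the two ends of an open chain of seven carbons. On the left, C3 is a methyl carbon attached to C4, and C11 is a methylene end attached to C1. Besides the chain, C4 and C1 carry hydrogen alone. The aryl ring with its trifluoromethyl group stands on C7, the middle carbon of the chain, three bonds from each end. Between the ends lie three double bonds, C1-C11, C7-C6 and C8-C4.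

H3 passes from one end of the chain to the other: H3-C3 breaks and H3-C11 forms. Along the chain, C3-C4 rises to a double bond, C4-C8 drops to a single bond, C8-C7 rises to a double bond, C7-C6 drops to a single bond, C6-C1 rises to a double bond and C1-C11 drops to a single bond. On the right, C11 is the methyl carbon and C3 the methylene end. Without labels, the two sides are `C=C/C=C(\C=C/C)c1ccc(C(F)(F)F)cc1` and `C=C/C=C(\C=C/C)c1ccc(C(F)(F)F)cc1`, one and the same structure.

The step drawn here, read from left to right, is a [1,7]-sigmatropic hydrogen shift.

The saddle point and the minima on both sides were optimised at B3LYP-D3(BJ)/def2-SVP in the gas phase. The levels M06-2X/6-31G(d) and PBE0-D3(BJ)/def2-TZVP are single points on those geometries. What does each of these two do to the barrier, and how high is the barrier at each level?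

For the energies, what follows is electronic energy at B3LYP-D3(BJ)/def2-SVP in the gas phase wherever nothing else is named, with each barrier counted from the reactant at its lowest located minimum. Take the M06-2X single point to begin with. There, in electronic energy in the gas phase, the change from B3LYP-D3(BJ)/def2-SVP to M06-2X/6-31G(d)//B3LYP-D3(BJ)/def2-SVP raises the barrier, counted from the reactant at its lowest located minimum, by 3.8 kcal/mol. The PBE0-D3(BJ) single point comes next. Here, in electronic energy in the gas phase, the change from B3LYP-D3(BJ)/def2-SVP to PBE0-D3(BJ)/def2-TZVP//B3LYP-D3(BJ)/def2-SVP moves the barrier, counted from the reactant at its lowest located minimum, by 0.2 kcal/mol, which counts as about the same.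

What, then, are the barriers themselves, level by level? Keeping the structures of the saddle point and of the minima on both sides as B3LYP-D3(BJ)/def2-SVP gave them, the barrier in electronic energy above the reactant at its lowest located minimum in the gas phase is 20.9 kcal/mol at B3LYP-D3(BJ)/def2-SVP, 24.7 kcal/mol at M06-2X/6-31G(d) and 20.6 kcal/mol at PBE0-D3(BJ)/def2-TZVP.

The two sides remain to be compared. Between them the calculation places a reaction energy in electronic energy between the separate, relaxed molecules of the two sides at B3LYP-D3(BJ)/def2-SVP in the gas phase that comes to 0.0 kcal/mol. The first single point brings a reaction energy in electronic energy between the separate, relaxed molecules of the two sides at M06-2X/6-31G(d)//B3LYP-D3(BJ)/def2-SVP in the gas phase that comes to 0.0 kcal/mol. The second closes the comparison with a reaction energy in electronic energy between the separate, relaxed molecules of the two sides at PBE0-D3(BJ)/def2-TZVP//B3LYP-D3(BJ)/def2-SVP in the gas phase that comes to 0.0 kcal/mol.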